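`[Pd+:1]([c:6]1ccc(NC(=O)c2ccccc2OCc2ccncc2)cc1)(<-[P:3](C)(C)c1ccccc1)<-[OH:4][B-:5]1([c:2]2ccc(F)cc2)OCCO1>>[Pd:1]([c:6]1ccc(NC(=O)c2ccccc2OCc2ccncc2)cc1)(<-[P:3](C)(C)c1ccccc1)([c:2]1ccc(F)cc1)<-[OH:4][B:5]1OCCO1`

At one end of the drawing lies a pyridine ring, joined through the carbon para to its nitrogen to a methylene and an ether oxygen. That oxygen sits on a benzene ring, and the neighbouring ring carbon bears an amide carbonyl. The amide nitrogen leads to a para-substituted benzene ring, whose carbon C6 is bonded to Pd1. Pd1 also holds P3 and O4, each through a bond whose electrons both come from the ligand atom. P3 belongs to dimethylphenylphosphine. O4 is a hydroxy oxygen bonded to B5, and B5 also carries the ring oxygens of a five-membered ring closed by an ethane bridge, together with C2, the ipso carbon of a para-fluorophenyl ring. What happens here is an aryl transfer from boron to palladium (a transmetalation). C2 leaves B5 for Pd1.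

The forecast began from a cationic palladium with a vacant site opposite P3, and it judged the boronate held through O4 to be electron rich because B5 carries a full set of substituents. It therefore expected C2 to lean toward that vacant site, with a weak contact between metal and ring that stabilises the start and adds a little to the barrier. For the saddle point it pictured a ring of Pd1, O4, B5 and C2, with the fluoroaryl group turned roughly perpendicular and bridging metal and boron. It gave the para fluorine little weight and reasoned that an electrophilic cationic metal facing an anionic boronate, with the charge attraction fully felt in the gas phase, makes for a modest barrier. It read the step as downhill, with charge separation gone, a strong metal-aryl bond formed and boron neutral, and it placed the saddle early to intermediate. Against that driving force it set C2 landing opposite the strongly donating phosphine and O4, now a poor donor on neutral boron, remaining opposite the strong trans-influence group C6, which leaves a long, weak bond to O4. At the saddle it pictured the forming bond still longer than its final value and the breaking bond clearly stretched.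

Energies are electronic, for the gas phase, and a barrier counts from the starting minimum; a free energy is named as such. The numbers come from OrbMol v2, a neural network potential that learned from ωB97M-V/def2-TZVPD calculations; only one starting conformer was followed. The calculation locates a saddle point 11.9 kcal/mol above the start in electronic energy, and the same step carries 11.6 kcal/mol as a free energy of activation (298 K, low modes after Grimme). On the barrier the forecaster said 12.0 kcal/mol, which is 0.1 kcal/mol too high. The two minima lie 0.8 kcal/mol apart in electronic energy, too little to call one the lower. In free energy the end lies at -0.9 kcal/mol against the start. For end minus start the guess was -14.0 kcal/mol, 13.2 kcal/mol too low.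

Around the metal, the geometry runs as follows. At the top the four atoms on Pd1 pair off, C2 across from P3 and O4 across from C6. The angle C6-Pd1-O4 is 175° at the outset, 171° at the top and 176° at the finish. The angle C6-Pd1-C2 goes from 107° at the outset to 92° at the top and to 85° at the finish. Pd1-C2 reads 2.15 Å at the top, against 2.34 Å at the outset and 2.05 Å at the finish. For the forming bond at the saddle point the guess was 2.22 Å, 0.07 Å too long. At the outset C2-B5 is 1.64 Å, at the top 2.01 Å. The forecast of 1.85 Å for the breaking bond at the saddle point was 0.16 Å too short. Pd1-O4 goes from 2.13 Å at the outset to 2.17 Å at the top. Pd1-P3 moves from 2.21 Å through 2.28 Å at the top to 2.35 Å.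

How the boronate binds, and what follows this step, was not computed.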